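`c1c([c:6]([cH:5]c(c1)C(=O)O)[NH:4][C:1]([CH2:3]N)=[O:2])SCc1ccccc1`

A: Every bond stays in place across this step: the aminomethyl group on C1, the carbonyl C1-O2, and the ring on N4 with its benzylsulfanyl and carboxylic acid groups.

`c1c([c:6]([cH:5]c(c1)C(=O)O)[NH:4][C:1]([CH2:3]N)=[O:2])SCc1ccccc1`

B: No bond forms or breaks: this is a rotation around the bond from carbon to nitrogen of an N-aryl amide. The moving bond is C1-N4, with O2 on one end and C6 and H4 on the other. C6 and H4 trade places: C6 is on the side of O2 in the starting form, H4 in the final form.

A: Behind geometries and energies stands OrbMol v2, a neural network potential. A forecaster had the drawing and the motion alone.

B: The forecaster began from the ordinary amide arrangement, with H4 pointing away from the carbonyl, where it could lean toward the sulfur and the amine nitrogen while a ring hydrogen at C5 touched O2. Turning about the axis, the forecaster reasoned, broke the overlap between the nitrogen lone pair and the carbonyl, an overlap already weakened by donation into the aryl ring, which the acid group made poorer in electrons. That put the barrier below that of a simple alkyl amide, although the lost contacts of H4 added back some cost. The end form looked worse to the forecaster: the ring had to twist out of plane, pushed by the sulfur substituent and the aminomethyl group, giving up conjugation, and H4 had no contacts left. At the top, the forecaster pictured the carbon-nitrogen bond stretching toward a single bond and the nitrogen pyramidalising.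

A: Now the calculation. The potential aims to copy ωB97M-V/def2-TZVPD. The energies come first.

B: The zero is the starting minimum, in gas-phase electronic energy. The path passes through a saddle point 16.6 kcal/mol above the start. The path was followed from a single starting conformer. On the barrier the forecaster said 17.5 kcal/mol, which is 0.9 kcal/mol too high.

A: And the end of the path?

B: The end lies 3.6 kcal/mol above the start. For the end minus the start the guess came to 6.0 kcal/mol, 2.4 kcal/mol too high. The final form faces a barrier of 13.0 kcal/mol for the way back.

A: What does the axis do?

B: C1-N4 passes from 1.37 Å in the starting form to 1.44 Å at the top of the barrier and to 1.38 Å in the final form. For the axis at the saddle point the guess stood at 1.43 Å, 0.01 Å too short.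

A: And the nitrogen?

B: The sum of the three bond angles at N4 is 358° in the starting form, about 350° at the top of the barrier and 357° in the final form. The torsion angle O2-C1-N4-H4 reads 73° at the top of the barrier, against about -170° in the starting form and about 10° in the final form. The dihedral angle O2-C1-N4-C6 is about -5° in the starting form, -70° at the top of the barrier and about 170° in the final form. At the top of the barrier C6 and H4 straddle the carbonyl plane and lean toward O2.

A: What about the carbonyl carbon's other bonds?

B: In the starting form C1-O2 is 1.21 Å, at the top of the barrier 1.20 Å, in the final form 1.21 Å. C1-C3 is 1.53 Å in the starting form, 1.51 Å at the top of the barrier and 1.52 Å in the final form.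

A: Does the ring stay put?

B: N4-C6 turns as well on the way. The departure from flat about N4-C6 runs from about 20° through about 25° at the top of the barrier to about 40°.

A: How much of the rotation does this cover?

B: Only one of the two paths over the top was followed.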